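How high is the barrier of this step, and which number is meant when someone says "the barrier"?

Let us start with the drawing: `Br[c:1]1[cH:7][cH:5]o[cH:3]1.c1coc([CH:2]=[O:6])n1>>Br[C:1]1=[CH:7][C@H:5]2O[C@@H:3]1[O:6][C@H:2]2c1ncco1`. On the left, bromine sits on C1 of a furan ring, right next to the reacting carbon C3. C3 and C5 are the two ring carbons bonded to the ring oxygen. The partner is an aldehyde, with C2 double-bonded to O6 and C2 attached to an oxazole ring. Two bonds form, C5-C2 and C3-O6. C2-O6 drops to a single bond, and C7-C1 rises to a double bond.

The step drawn here, read from left to right, is a hetero-Diels-Alder reaction of a diene with a heterodienophile.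

From the structures alone, the forecaster reasoned that breaking the delocalization of the furan ring would cost a great deal. It also expected that trading the strong carbon-oxygen double bond for two single bonds would recover little energy. The forecaster concluded that both costs would weigh on the barrier. It reasoned that they would also leave the two sides of the reaction close in energy.

Now we need an energy. The saddle point is endo, and the reacting atoms form a ring of six atoms there. To fix the convention, here the level is ωB97M-V/def2-TZVP//B3LYP-D3(BJ)/def2-SVP in the gas phase, energies are told in electronic energy and a barrier is measured from the separated molecules, save where something else is named. On that footing, the calculation arrives at a 21.7 kcal/mol barrier in electronic energy above the separated molecules at ωB97M-V/def2-TZVP//B3LYP-D3(BJ)/def2-SVP in the gas phase. The blind forecast of 30.0 kcal/mol for the barrier in electronic energy above the separated molecules at ωB97M-V/def2-TZVP//B3LYP-D3(BJ)/def2-SVP in the gas phase turned out 8.3 kcal/mol too high.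

That is one number among several for the same saddle point, so let us go through the kinds of energy. Zero-point energy is the energy that the vibrations of a molecule hold even in their lowest state. With that term the step has a 23.1 kcal/mol barrier in electronic energy with zero-point energy above the separated molecules at ωB97M-V/def2-TZVP//B3LYP-D3(BJ)/def2-SVP in the gas phase. Next in line comes a 22.4 kcal/mol barrier in enthalpy above the separated molecules at ωB97M-V/def2-TZVP//B3LYP-D3(BJ)/def2-SVP in the gas phase. Free energy follows, and there the step has a 36.1 kcal/mol barrier in free energy (harmonic, 1 atm) above the separated molecules at ωB97M-V/def2-TZVP//B3LYP-D3(BJ)/def2-SVP in the gas phase. Changing the treatment of the low modes brings a 37.0 kcal/mol barrier in free energy (low modes after Grimme, 1 atm) above the separated molecules at ωB97M-V/def2-TZVP//B3LYP-D3(BJ)/def2-SVP in the gas phase. The standard state is the final choice, and it brings a 34.2 kcal/mol barrier in free energy (harmonic, 1 M) above the separated molecules at ωB97M-V/def2-TZVP//B3LYP-D3(BJ)/def2-SVP in the gas phase. The same choice with the low modes treated the other way brings a 35.1 kcal/mol barrier in free energy (low modes after Grimme, 1 M) above the separated molecules at ωB97M-V/def2-TZVP//B3LYP-D3(BJ)/def2-SVP in the gas phase.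

Now keep the geometries fixed and change the method. Level after level on the same structures (the saddle point and the minima on both sides, from B3LYP-D3(BJ)/def2-SVP), the barrier in electronic energy above the separated molecules in the gas phase reads 21.8 kcal/mol at B3LYP-D3(BJ)/def2-SVP, 27.6 kcal/mol at B3LYP/6-31G(d), 20.3 kcal/mol at B3LYP-D3(BJ)/6-31G(d), 25.3 kcal/mol at ωB97X-D/def2-TZVP and 21.7 kcal/mol at ωB97M-V/def2-TZVP. Taking the geometries' own level as the reference, from B3LYP-D3(BJ)/def2-SVP to B3LYP/6-31G(d)//B3LYP-D3(BJ)/def2-SVP the barrier, counted from the separated molecules, rises by 5.8 kcal/mol; both barriers are in electronic energy in the gas phase. Next, from B3LYP-D3(BJ)/def2-SVP to B3LYP-D3(BJ)/6-31G(d)//B3LYP-D3(BJ)/def2-SVP the barrier, counted from the separated molecules, falls by 1.5 kcal/mol; both barriers are in electronic energy in the gas phase. Finally, from B3LYP-D3(BJ)/def2-SVP to ωB97X-D/def2-TZVP//B3LYP-D3(BJ)/def2-SVP the barrier, counted from the separated molecules, rises by 3.5 kcal/mol; both barriers are in electronic energy in the gas phase.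

Last, consider where the step leads. The path ends with a reaction energy of 4.9 kcal/mol in electronic energy between the minima at the two ends of the path at ωB97M-V/def2-TZVP//B3LYP-D3(BJ)/def2-SVP in the gas phase. Its counterpart reads a reaction energy of 12.3 kcal/mol in electronic energy between the minima at the two ends of the path at B3LYP-D3(BJ)/def2-SVP in the gas phase. The free molecules show a reaction energy of -0.6 kcal/mol in electronic energy between the separate, relaxed molecules of the two sides at ωB97M-V/def2-TZVP//B3LYP-D3(BJ)/def2-SVP in the gas phase. The blind forecast of -1.0 kcal/mol for the reaction energy in electronic energy between the separate, relaxed molecules of the two sides at ωB97M-V/def2-TZVP//B3LYP-D3(BJ)/def2-SVP in the gas phase turned out 0.4 kcal/mol too low, which counts as a hit.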